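`Clc1ccc([N:8]=[N+:1]=[N-:6])cc1.Clc1cccc([C:9]#[N:3])c1`

Two bonds have to be made in this step, N8-C9 and N6-N3, and you can find both on the drawing: `Clc1ccc([N:8]=[N+:1]=[N-:6])cc1.Clc1cccc([C:9]#[N:3])c1>>Clc1ccc(-[n:8]2[n:1][n:6][n:3][c:9]2-c2cccc(Cl)c2)cc1`. The step drawn here, read from left to right, is a 1,3-dipolar cycloaddition of an organic azide to a cyano group.

Let us go through the atoms one by one. Take the azide: its chain runs N8, N1, N6, with N1 in the middle and N6 at the terminus. N8 is the atom that carries a benzene ring, and the chlorine on that ring stands para to it. Now the other partner. C9 carries the second benzene ring, with its chlorine meta, and C9 is joined to N3 by a triple bond.

What has to be broken? As drawn, no link between two atoms disappears. N1-N6 is still there on the right of the arrow, and so is C9-N3. What is new? N8 is now joined to C9, and N6 is now joined to N3. Trace it round with your finger: N8, N1, N6, N3, C9, and back to N8. Count the atoms of the ring in the product and you get five: four nitrogens and one carbon. The two benzene rings stay where they were, one on N8, the other on C9. Every atom you see on the left you find again on the right.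

So what is open? You want to know where the top of the climb stands, how high it is, and how far the two forming bonds have come there. Some bookkeeping for the way along the path: unless the sentence names something else, read every energy as electronic energy at B3LYP-D3(BJ)/def2-SVP in the gas phase and every barrier as measured from the complex of the two partners. For the bonds, the charges are IAO charges and the bond orders are of Wiberg's kind, in the IAO basis.

Where does the transition state lie? The transition state comes at 44% of the stretch of the path in which the bonds change. Look at N8-C9 and N6-N3 there: at 44% of the stretch of the path in which the bonds change, the electronic energy at B3LYP-D3(BJ)/def2-SVP in the gas phase is 31.4 kcal/mol above the complex of the two partners, with N8-C9 at 1.95 Å (bond order 0.40), N6-N3 at 2.01 Å (0.42).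

How high is the climb, then? The calculation gives a barrier that comes to 31.4 kcal/mol in electronic energy above the complex of the two partners at B3LYP-D3(BJ)/def2-SVP in the gas phase. Beside it stands a barrier that comes to 34.0 kcal/mol in electronic energy above the complex of the two partners at ωB97M-V/def2-TZVP//B3LYP-D3(BJ)/def2-SVP in the gas phase.

And how far have the two forming bonds come at that saddle point? At the transition state the two forming bonds stand, on average, at 32% of their change in bond order; under 40% counts as early and over 60% as late, so it is early; the per cent of the stretch measures something else, the place on the way. The path runs in one stage.

Now keep your eye on N8-C9 and N6-N3 once again: at 99% of the stretch of the path in which the bonds change, the electronic energy at B3LYP-D3(BJ)/def2-SVP in the gas phase is 8.7 kcal/mol below the complex of the two partners, with N8-C9 at 1.42 Å (bond order 1.16), N6-N3 at 1.40 Å (1.22). At 99% of that stretch the path is not yet at its end: the energy there lies 9.0 kcal/mol above the minimum at the product end of the path. For the whole step you get a reaction energy that comes to -17.7 kcal/mol in electronic energy between the minima at the two ends of the path at B3LYP-D3(BJ)/def2-SVP in the gas phase.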